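How high is the barrier for this step? We put the whole step on the board: `[Rh+2:4]<-1<-2<-3<-4(<-[n:5]5c(-c6[cH:3]cnn6-c6ccccc6)c(=O)c(OC)cn5C5CC5)(<-[cH]5[cH-]1[cH]2[cH]3[cH]45)[O:1]C(C)=[O:2]>>[Rh+2:4]<-1<-2<-3<-4<-5(<-[O:1]=C([OH:2])C)([c:3]6c(n(-c7ccccc7)nc6)-c6[n:5]1n(cc(c6=O)OC)C1CC1)<-[cH-]1[cH]2[cH]3[cH]5[cH]14`

Structures and energies were produced by OrbMol v2, a neural network potential. We read the metal first. The ligands on Rh4 at the start include cyclopentadienyl and acetate, and N5 of a pyridazinone ring lends its electrons to Rh4 as well. That ring carries a methoxy group, a cyclopropyl group on its other nitrogen, and a pyrazole ring on the carbon beside N5. On the pyrazole, a phenyl group sits on one nitrogen, and C3 bears H3. The acetate holds Rh4 through O1, and O2 stands free.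

The step is a metalation of an aromatic carbon by rhodium, with the proton passed to a bound carboxylate. As drawn, Rh4-C3 and H3-O2 form, and C3-H3 breaks. The system is a singly charged cation, taken without a counterion. In the end drawing, Rh4, N5 and C3 share one ring through the two carbons that link N5 to C3, and acetic acid stays on Rh4 through O1.

The drawing leaves us some questions. Where does C3 sit before anything moves? How far has the proton travelled when the metal arrives? Does it run straight from C3 to O2? Does the acetate keep its hold on Rh4?

At the start C3 is within reach of Rh4, a contact that is not drawn. Now we follow the metal. Rh4-C3 reads 2.12 Å in the transition structure, against 2.41 Å in the reactant form and 2.00 Å in the product form. We turn to the proton. C3-H3 goes from 1.08 Å in the reactant form to 1.33 Å at the saddle point, and H3-O2 moves from 1.27 Å in the transition state to 0.99 Å in the product form. The angle C3-H3-O2 is 177° at the transition state. Last comes the acetate arm. Rh4-O1 is 2.03 Å in the reactant form, 2.08 Å at the saddle and 2.14 Å in the product form. The angle O1-Rh4-C3 measures 94° at the transition state, and the angle N5-Rh4-C3 moves from 78° at the transition state to 77° in the product form.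

On to the energies. OrbMol v2 aims to copy ωB97M-V/def2-TZVPD, and a small network trained at this level on like steps corrected the electronic energies. Zero-point energy is not part of the electronic energies, and a hydrogen moves in this step. The scale is gas-phase electronic energy, from the starting form. On that scale we write a 13.5 kcal/mol barrier. The barrier belongs to one starting conformer. Opening the carboxylate chelate comes before this step and is not in the barrier. The end lies 1.1 kcal/mol above the start, and the board carries 12.4 kcal/mol for the reverse step.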